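Frontier orbitals of the two reactants in `C[C:3][N:9](C)C.C1CC1[SiH3:4]>>C[C@@H:3]([N:9](C)C)[SiH2:4]C1CC1`: partner A is `C[C:3][N:9](C)C`, which bears C3 and N9, and partner B is `[SiH3:4]C1CC1`, which bears Si4 and H4. Partner A has the HOMO of partner A at -4.8 eV at B3LYP-D3(BJ)/def2-SVP and the LUMO of partner A at 0.2 eV at B3LYP-D3(BJ)/def2-SVP. Partner B has the HOMO of partner B at -8.0 eV at B3LYP-D3(BJ)/def2-SVP and the LUMO of partner B at 1.1 eV at B3LYP-D3(BJ)/def2-SVP. Which pairing of filled and empty orbital lies closer? In the calculation, the gap from the HOMO of partner A to the LUMO of partner B at B3LYP-D3(BJ)/def2-SVP, 5.9 eV, is smaller than the gap from the HOMO of partner B to the LUMO of partner A at B3LYP-D3(BJ)/def2-SVP, 8.3 eV.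

The step drawn here, read from left to right, is an insertion of a singlet carbene into the Si-H bond of a hydrosilane.

Now read the drawing. C3 carries a methyl group and N9, and these are its only two neighbours. N9 bears two methyl groups. Partner B contains a three-membered carbon ring. That ring is bonded to Si4, and H4 is one of the three hydrogens on Si4. Two new bonds are needed, C3-Si4 and C3-H4, and Si4-H4 breaks. So H4 has to move from silicon to carbon, and the silicon has to end up on that same carbon. Open questions for later: what does the saddle point look like, which way does charge move between the partners, and what does each partner pay to reach its shape?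

The optimised saddle point has a single imaginary frequency of 155i cm-1, with C3-Si4 at 2.02 Å and C3-H4 at 1.94 Å and Si4-H4 at 1.62 Å at the transition state. For the progress numbers, the charges are IAO charges and the bond orders are of Wiberg's kind, in the IAO basis, at B3LYP-D3(BJ)/def2-SVP. How far has each new bond come? C3-Si4 stands at 64% of its change in bond order at the transition state, and C3-H4 stands at 23% of its change in bond order. And the bond being lost? Si4-H4 stands at 37% of its change in bond order. Ranking, as computed: at the transition state, C3-H4 is less advanced than C3-Si4, and C3-Si4 is further along than Si4-H4 at the transition state. Where on the path does this point lie? On average the three forming and breaking bonds stand at 41% of their change in bond order at the transition state, and the saddle point is central.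

Which partner gives electrons? Partner A has given up 0.19 e of charge at the transition state, and partner B has taken up 0.19 e of charge at the transition state.

Now the energies. The setting, unless another is named: electronic energy, ωB97M-V/def2-TZVP//B3LYP-D3(BJ)/def2-SVP, the gas phase, with a barrier measured from the complex of the two partners. What does bending each partner into shape cost? Computed, the electronic distortion energy of partner B at B3LYP-D3(BJ)/def2-SVP in the gas phase, 20.6 kcal/mol, is larger than that of partner A, 2.5 kcal/mol. Once bent, the pair has an electronic interaction energy of -25.1 kcal/mol between the two distorted partners at the transition state at B3LYP-D3(BJ)/def2-SVP in the gas phase. How high is the barrier? With the geometries held fixed, one set of structures, the saddle point and the minima on both sides as optimised at B3LYP-D3(BJ)/def2-SVP, gives a barrier in electronic energy above the complex of the two partners in the gas phase of 3.9 kcal/mol at B3LYP-D3(BJ)/def2-SVP, 4.0 kcal/mol at B3LYP-D3(BJ)/6-31G(d), 3.5 kcal/mol at B3LYP-D3(BJ)/def2-TZVP, 4.2 kcal/mol at ωB97X-D/def2-SVP and 4.1 kcal/mol at ωB97M-V/def2-TZVP. Where does the step end? The calculation closes with a reaction energy of -48.4 kcal/mol at ωB97M-V/def2-TZVP//B3LYP-D3(BJ)/def2-SVP in the gas phase, in electronic energy, between the minima at the two ends of the path.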